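Let us start with what the forecaster could see, and what not. It could see the drawn structures: the reactant `C[C@@:1](N)([OH:7])[CH2:2][C:9](=O)O`, the two products `[CH2:2]=[C:1](C)N` and `O=[C:9](O)[OH:7]`, and the list of bonds that change. It saw no number of the calculation. You can read the same things off the drawing yourself. C1 carries a methyl group, an amino group, the hydroxyl oxygen O7 and the methylene carbon C2. C2 is joined to the carboxyl carbon C9. In the step C9-O7 forms, C2-C9 breaks and C1-O7 breaks. How many atoms take part? Four, and they make up a ring at the transition state: C1, O7, C9 and C2. No hydrogen changes its place, so O7 keeps its proton on the way from one carbon to the other.

What did the forecaster make of this? The forecaster reasoned that a shift through a ring of four atoms is orbitally awkward and should cost a good deal of energy. It expected the amino group on C1 to stabilise positive charge growing there, so that the cleavage of C1-O7 could run easily and the cost would be softened. The forecaster thought that O7 could add readily to C9, a carbon it judged electrophilic. From the help of the amino group it expected C1-O7 to be stretched considerably at the transition state. The new C9-O7 bond should, in the forecaster's view, be only partly made at a like distance, since it pictured C9 as still holding on to C2. With one key bond partly made and the other partly broken, it expected a central transition state.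

Now the geometry. What does the saddle point look like? The calculation gives C9-O7 at 1.63 Å and C2-C9 at 1.58 Å and C1-O7 at 2.13 Å at the transition state. For reference, the reactant starts with a C1-O7 distance of 1.42 Å at the reactant end of the path and a C2-C9 distance of 1.51 Å, and the calculation closes with a C9-O7 distance of 1.34 Å at the product end of the path.

How far has each bond come? A word on the measures: the bond orders are of Wiberg's kind, in the IAO basis and the charges are IAO charges, at B3LYP-D3(BJ)/def2-SVP. By that measure C1-O7 stands at 74% of its change in bond order at the transition state, and C9-O7 stands at 56% of its change in bond order. For the carbon-carbon bond, C2-C9 stands at 14% of its change in bond order. As for the sequence, along the path C2-C9 lags behind C1-O7, and along the path C2-C9 lags behind C9-O7. On the course as a whole, the path runs in two stages through a single transition state, with no minimum between them.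

How high is the climb? The convention comes before the number: barriers are counted from the minimum at the reactant end of the path; unless something else is named they are given in electronic energy, in the gas phase, at ωB97M-V/def2-TZVP//B3LYP-D3(BJ)/def2-SVP. The calculation gives a barrier of 47.0 kcal/mol in electronic energy above the minimum at the reactant end of the path at ωB97M-V/def2-TZVP//B3LYP-D3(BJ)/def2-SVP in the gas phase. Across the step it gives a reaction energy of 10.1 kcal/mol in electronic energy between the minima at the two ends of the path at ωB97M-V/def2-TZVP//B3LYP-D3(BJ)/def2-SVP in the gas phase.

Now take the guesses one at a time. On the energy, the blind forecast of 42.0 kcal/mol for the barrier in electronic energy above the minimum at the reactant end of the path at ωB97M-V/def2-TZVP//B3LYP-D3(BJ)/def2-SVP in the gas phase came out 5.0 kcal/mol too low. On the forming bond, the blind forecast of 1.95 Å for C9-O7 at the transition state came out 0.32 Å too long. On the bond from C1 to oxygen, the forecast of 2.00 Å for C1-O7 came out 0.13 Å too short, which counts as a hit. On the place of the saddle point, the blind forecast that the transition state would be central holds: the saddle point is central.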